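Which bonds change when this acylsilane reacts, and how large is the barrier to that change?

Start with the groups on the reacting atoms in `COC[C:8](=[O:1])[Si:5](C)(C)C>>COC[C:8][O:1][Si:5](C)(C)C`. C8 is a carbonyl carbon. It holds O1 by a double bond, and its other two bonds go to Si5 and to a methylene carbon. That methylene carbon carries a methoxy group, which makes the substituent on C8 a methoxymethyl group. C8 bears no hydrogen. Si5 carries three methyl groups beside its bond to C8, and O1 has C8 as its one neighbour.

As drawn, from left to right, this step is a 1,2-shift of silicon from carbon to oxygen in an acylsilane.

The labels mark three atoms, C8, O1 and Si5, and the changes all lie among them. In the reactant, O1 and Si5 are both attached to C8 and have no bond to each other. Si5-C8 breaks. Si5-O1 forms, joining the silicon to the carbonyl oxygen. C8-O1 drops to a single bond. The three methyl groups remain on Si5 in the same step, and the methoxymethyl group remains on C8, with none of its bonds on the list of changes. Reactant and product are isomers, with the same atoms on both sides of the arrow.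

The product is `COC[C:8][O:1][Si:5](C)(C)C`. What is new in it is the bond Si5-O1. O1 now bears C8 and Si5, each by a single bond, Si5 bears O1 and the three methyl groups, and C8 has two neighbours, O1 and the methylene carbon.

B3LYP-D3(BJ)/def2-SVP, gas phase, for energies, geometries and harmonic frequencies alike; in this class one molecule passes through the saddle point, and both barriers count from the reactant at its lowest located minimum. The energy that vibrations keep at absolute zero, the zero-point energy, differs between starting point and saddle point: that difference is added. A correction of -1.2 kcal/mol leads from 39.7 kcal/mol in electronic energy to 38.5 kcal/mol with zero-point energy. Over 81 counted reactions of the class: a median of -0.7 kcal/mol, -1.1 kcal/mol to -0.4 kcal/mol for four in five. For a further reaction of the class: its electronic barrier less 0.7 kcal/mol, margin 0.4 kcal/mol: enough in at least four of five counted reactions. For this reaction the median correction gives 39.0 kcal/mol, the computed barrier 38.5 kcal/mol: a gap of 0.5 kcal/mol, outside the margin. This step's electronic barrier is better taken from ωB97M-V/def2-TZVP, which on the same geometries gives 32.1 kcal/mol.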